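`c1cncc([N+:8]([CH-:7][CH:2]=[CH2:4])=[CH2:1])c1`

One group other than hydrogen sits on the reacting atoms: a pyridine ring on N8, attached through the ring carbon once removed from the ring nitrogen. The step as drawn is `c1cncc([N+:8]([CH-:7][CH:2]=[CH2:4])=[CH2:1])c1>>c1cncc([N:8]2[CH:7]=[CH:2][CH2:4][CH2:1]2)c1`. As drawn, from left to right, this step is a 1,5-electrocyclisation of a C-vinyl azomethine ylide.

The left side, `[CH2:4]=[CH:2][CH-:7][N+:8](=[CH2:1])c1cccnc1`, is an open chain of five atoms in the order C1, N8, C7, C2, C4, with the pyridine ring as a branch on N8. The two chain ends, C1 and C4, are methylene carbons with two hydrogens each, and C7 and C2 each bear one hydrogen. N8 has the formal positive charge and a double bond to C1. C7 has the formal negative charge, with single bonds to N8 and to C2. C2 and C4 share the vinyl double bond. The ring nitrogen of the pyridine stands apart from the chain, and the pyridine ring keeps all its bonds from left to right.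

Four bonds of the chain change. The two ends meet: C1-C4 forms, and no bond breaks. C7-C2 rises to a double bond. N8-C1 drops to a single bond, and C2-C4 drops to a single bond.

The right side, `[CH:2]1=[CH:7][N:8](c2cccnc2)[CH2:1][CH2:4]1`, has a new five-membered ring of one nitrogen and four carbons, and it carries no formal charge. In it, N8 bears three single bonds, C1 and C4 are methylene groups joined to each other, and C7 and C2 are alkene carbons with one hydrogen each.

Barriers from the reactant at its lowest located minimum, in electronic energy, in the gas phase, on geometries optimised at B3LYP-D3(BJ)/def2-SVP. At B3LYP/def2-SVP this step's barrier is 9.8 kcal/mol, at B3LYP-D3(BJ)/def2-SVP 8.7 kcal/mol: a move by -1.1 kcal/mol. Over 49 steps of the class, computed alike, that change has a median of -0.5 kcal/mol; its middle eight tenths run from -1.0 kcal/mol to +0.1 kcal/mol: this step lies under the lower end of that span. A small median move, -0.5 kcal/mol: what counts on a next step of this class computed alike is the allowance, 0.6 kcal/mol around the barrier at B3LYP/def2-SVP with the median added: it held in eight of ten or more of these steps. For this step too the sum came within the allowance: 9.3 kcal/mol, 0.6 kcal/mol from its barrier at B3LYP-D3(BJ)/def2-SVP; that allowance is the span's longer side: a step can lie beyond the nearer end of the span and within the allowance; with nothing added the two barriers lie 1.1 kcal/mol apart; this step is one of the 49 steps counted.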